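I start with the ring of atoms in which the bonds change, and I read it off the drawn reaction: `CC(C)[N-:8]/[N+:9](C)=[N:7]/C.C[CH:2]=[CH2:3]>>CC(C)[N:8]1[N:9](C)[N:7](C)[C@H:2](C)[CH2:3]1`. At the saddle point the reacting atoms form a ring of five atoms: N8, N9, N7, C2 and C3. That saddle point is endo.

As drawn, from left to right, this step is a 1,3-dipolar cycloaddition of an azimine to an alkene.

Now the atoms, one at a time. N8 carries the isopropyl group and the negative charge. N9, in the middle, carries a methyl group and the positive charge. N7 carries the other methyl group and is double-bonded to N9. On the alkene, C2 carries the methyl group and C3 is the methylene end. I pair the ends as drawn. Two bonds form, N7-C2 and N8-C3. N7-N9 drops to a single bond. C2-C3 drops to a single bond. The product `CC(C)N1C[C@@H](C)N(C)N1C` holds a ring of five atoms.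

The saddle point and the minima on both sides were optimised at B3LYP-D3(BJ)/def2-SVP, and every other level is a single point on those geometries. That leaves me with open questions. How high is the barrier at the geometry's own level? What do the other two levels give for this saddle point? How far does each stand from the geometry's own value?

Here the level is B3LYP-D3(BJ)/def2-SVP in the gas phase, energies are told in electronic energy and a barrier is measured from the separated molecules, save where something else is named. For this saddle point the calculation gives a 15.2 kcal/mol barrier in electronic energy above the separated molecules at B3LYP-D3(BJ)/def2-SVP in the gas phase. Next in line comes a 25.3 kcal/mol barrier in electronic energy above the separated molecules at B3LYP/def2-SVP//B3LYP-D3(BJ)/def2-SVP in the gas phase. I turn to the remaining level and write down a 15.1 kcal/mol barrier in electronic energy above the separated molecules at M06-2X/6-31G(d)//B3LYP-D3(BJ)/def2-SVP in the gas phase.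

Now the reaction energies, in the same order of levels. The geometry's own level gives a -33.2 kcal/mol reaction energy in electronic energy between the separate, relaxed molecules of the two sides at B3LYP-D3(BJ)/def2-SVP in the gas phase. The next single point gives a -23.9 kcal/mol reaction energy in electronic energy between the separate, relaxed molecules of the two sides at B3LYP/def2-SVP//B3LYP-D3(BJ)/def2-SVP in the gas phase. The remaining level gives a -41.1 kcal/mol reaction energy in electronic energy between the separate, relaxed molecules of the two sides at M06-2X/6-31G(d)//B3LYP-D3(BJ)/def2-SVP in the gas phase.

Back to the barrier, for the shifts, again level by level. For the first single point, going from B3LYP-D3(BJ)/def2-SVP to B3LYP/def2-SVP//B3LYP-D3(BJ)/def2-SVP, in electronic energy in the gas phase, raises the barrier, counted from the separated molecules, by 10.1 kcal/mol. For the second, going from B3LYP-D3(BJ)/def2-SVP to M06-2X/6-31G(d)//B3LYP-D3(BJ)/def2-SVP, in electronic energy in the gas phase, moves the barrier, counted from the separated molecules, by 0.1 kcal/mol: the two values count as about the same. Outside that comparison, ωB97M-V/def2-TZVP, which benchmarks usually find more accurate, gives this step a barrier of 20.0 kcal/mol and a reaction energy of -35.6 kcal/mol on the same geometries.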